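The bonds to be made and broken in `CC[C:5](=O)[N:8](C)/[CH:6]=[N:1]/CC(C)C>>CC[C:5](=O)[N:1](CC(C)C)/[CH:6]=[N:8]/C` are C5-N1, which forms, and C5-N8, which breaks. The step drawn here, read from left to right, is a 1,3-shift of an acyl group between the two nitrogens of an amidine. The reactant `CC[C:5](=O)[N:8](C)/[CH:6]=[N:1]/CC(C)C` is an open-chain molecule with no ring in its drawing. Its acyl group is a propanoyl group: C5 is a carbonyl carbon that bears an ethyl group and a doubly bonded oxygen, and its third bond runs to N8. N8 is a tertiary nitrogen that bears C5, a methyl group and C6. C6 carries one hydrogen and is the carbon of the amidine, joined to N8 by a single bond and to N1 by a double bond. N1 bears an isobutyl group as its one substituent. In the product `CC[C:5](=O)[N:1](/[CH:6]=[N:8]/C)CC(C)C`, N1 bears the propanoyl group and the isobutyl group, and C6-N1 drops to a single bond. N8-C6 rises to a double bond, and the methyl group is now the one substituent of N8. Both barriers start from the reactant at its lowest located minimum; B3LYP-D3(BJ)/def2-SVP, gas phase, is the level of geometries, harmonic frequencies and energies alike; in this class one molecule passes through the saddle point. The zero-point energy is the vibrational energy left at absolute zero; the saddle point's share less the starting point's is added to the electronic barrier. In electronic energy the barrier is 39.7 kcal/mol, with zero-point energy 38.0 kcal/mol: this step's correction comes to -1.7 kcal/mol. The median of the corrections over 86 counted steps of this class is -1.8 kcal/mol; between -2.1 kcal/mol and -1.4 kcal/mol lie four of five; the step told here lies inside that range. The class's lesson for a further step: electronic barrier less 1.8 kcal/mol for the barrier with zero-point energy; a margin of 0.4 kcal/mol covered at least four in five counted steps. The rule's answer for this step is 37.9 kcal/mol, the calculated barrier 38.0 kcal/mol; they part by 0.1 kcal/mol: inside the margin.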